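`C[C@H:1]1OCC[C@H:12]1[OH:4]>>C[C@:1]1([OH:4])OCC[CH2:12]1` is the first reaction, `[H]/N=[C:2](/C)[C:9](=O)/[C:7](C)=[N:8]\O>>[H]/N=[C:2](/C)[N:8](O)[C:7](C)=[C:9]=O` the second reaction. Between the swap of a hydrogen and a hydroxyl group on neighbouring carbons of a five-membered oxygen ring and the shift of a carbon from carbon to nitrogen that turns a keto oxime into a ketene, which has the higher barrier, in electronic energy and in free energy, and how does the gap between them change from the one kind of energy to the other?

Start with the ring molecule. It is a saturated ring of five atoms, four carbons and one oxygen, with no double bond anywhere. C1 sits right beside the ring oxygen and carries a methyl group plus H1. C12 is the ring carbon on the other side of C1; it carries one hydrogen and the hydroxyl group, whose oxygen is O4. Between C12 and the ring oxygen lie two methylene groups, and the reaction leaves them alone. Four bonds change. C1-H1 breaks and C12-O4 breaks. C12-H1 forms and C1-O4 forms. In plain words, H1 walks from C1 over to C12, and O4 walks the other way, from C12 over to C1, with its own hydrogen still on it. The reacting atoms C1, C12, H1 and O4 make a ring of four atoms at the transition state. At the end the ring still has its five atoms and its oxygen. C12 is now a plain methylene group, and C1 holds the methyl group, the ring oxygen and the hydroxyl group. A carbon with two oxygens on it is the new thing in the product, a cyclic hemiketal, and the hydroxyl group now sits on a carbon with no hydrogen.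

Now the open chain. The starting molecule of the second reaction has no ring at all. Its backbone runs through three carbons, C2, C9 and C7. C2 carries a methyl group and a double bond to a nitrogen bearing one hydrogen: an imine. C9 in the middle is a ketone carbon with its double bond to oxygen. C7 carries the second methyl group and a double bond to N8, and N8 bears a hydroxyl group; that end is an oxime. Four bonds change here too, in a different way. C2-N8 forms and C9-C2 breaks, one of each. C9-C7 rises to a double bond. C7-N8 drops to a single bond. Put simply, C2, with its methyl group and its imine nitrogen, moves off C9 and onto N8. The reacting atoms C2, C9, C7 and N8 again make a ring of four atoms at the transition state. At the end N8 holds three single bonds, to C2, to C7 and to its hydroxyl oxygen, while C7 and C9 are joined by a double bond that runs on into the carbon-oxygen double bond: a ketene, absent from the start. The imine end comes through as drawn.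

Where do the hydrogens sit? In the ring molecule they sit on the ring carbons, on the methyl group and on the hydroxyl oxygen. In the chain they sit on the two methyl groups, on the imine nitrogen and on the oxime oxygen, and none of those bonds to hydrogen forms or breaks. The ring of the starting molecule survives its reaction, and the chain ends as a chain. A hydrogen and a hydroxyl group move in the one case, a whole carbon with its substituents in the other. Carbon, oxygen and hydrogen make up the ring molecule; the chain adds two nitrogens. Laid next to each other, one or more of the bonds that form or break in the first reaction end at a hydrogen atom, in the second reaction none does; both start from one molecule and end as one; the two are paired because their electronic barriers lie within 5.0 kcal/mol, their heavy atoms within three, they share no molecule and are not of one class.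

All barriers here stand at ωB97M-V/def2-TZVP on geometries from B3LYP-D3(BJ)/def2-SVP in the gas phase; each barrier is counted from the minimum at the reactant end of the path. Zero-point and thermal terms come from a frequency calculation at B3LYP-D3(BJ)/def2-SVP, at 298.15 K.

The barrier of the first reaction, kind by kind, in kcal/mol: 89.7 (electronic energy), 83.8 (with zero-point energy), 84.2 (enthalpy), 83.7 (free energy, harmonic, 1 atm), 83.6 (free energy, low modes after Grimme, 1 M).

For the second reaction, in kcal/mol: 94.4 in electronic energy, 90.0 with zero-point energy, 90.3 as an enthalpy, 90.2 as a free energy (harmonic, 1 atm), 89.8 as a free energy (low modes after Grimme, 1 M).

From 1 atm to 1 M neither free-energy barrier moves: in each reaction one species becomes one saddle point. The low modes' treatment after Grimme moves the first reaction's barrier by -0.1 and the second's by -0.4 kcal/mol in the last step, apart from the standard state.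

In electronic energy the second reaction's barrier is the higher by 4.7 kcal/mol, in free energy (low modes after Grimme, 1 M) by 6.2 kcal/mol: the gap has grown by 1.5 kcal/mol. Zero-point energy changes the first reaction's barrier less the second's by -1.5, the step to enthalpy by +0.1, the step to free energy by -0.4 and the last step by +0.3 kcal/mol; a plus raises the first reaction's barrier against the second's. Of the four steps zero-point energy moves the gap most; among pairs of this kind (a hydrogen at the changing bonds in one reaction alone; both from one molecule to one) chosen as this one is, computed alike, in which one step leads at all, it is that step in 74 of every 100. Zero-point energy shifts the first reaction's barrier by -5.9 and the second reaction's by -4.4 kcal/mol; the lower of the two steps is the first reaction's.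

C1-H1 sits on the ring carbon that carries the methyl group, right beside the ring oxygen. The drawings show ten bonds to hydrogen at the start of the first reaction and eight at the start of the second. The first reaction has ten modes above 2,500 cm-1 in the reactant and nine at the saddle point; the second has eight and eight; in both the first count equals the number of bonds to hydrogen atoms; C1-H1, the one bond to hydrogen that breaks in the first reaction, stands beside one such mode that is missing at its saddle point; the second reaction has no bond to hydrogen that breaks and keeps every such mode. Of the two zero-point steps the modes above 2,500 cm-1 give -3.5 in the first reaction and -0.6 kcal/mol in the second, the lower in the first reaction; all other modes together give -2.4 in the first and -3.8 kcal/mol in the second. The zero-point step is the lower where a hydrogen is among the atoms whose bonds form or break, as in 79 of 100 pairs of this kind; here every pair of the kind is counted, whichever step leads, and only the two zero-point steps are compared. The modes above 2,500 cm-1 are the stretches of the bonds to hydrogen; in the first reaction the hydrogen whose bond breaks has no such stretch at the saddle point, and that stretch's zero-point energy comes off the barrier; the modes above 2,500 cm-1 put 2.9 kcal/mol between the two zero-point steps, and all other modes together close 1.4 kcal/mol of that gap again.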